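The forecaster in this case saw the drawn structures and the bonds that change, and it saw no computed number. The reaction as drawn is `c1c(cccc1Cl)S(n1c[c:6]([Cl:1])c2c1cccc2N1CCNCC1)(=O)=O.c1[c:2]([O-:7])ccc(F)c1>>c1c(cc[c:2]([O:7][c:6]2c3c(N4CCNCC4)cccc3n(S(c3cccc(Cl)c3)(=O)=O)c2)c1)F.[Cl-:1]`. On the left, C6 bears Cl1 and belongs to a five-membered ring, whose nitrogen carries a sulfonyl group with a chlorophenyl ring on it. A piperazine ring stands on the six-membered ring of the same fused system. The partner is a phenoxide, with its charged O7 on C2 and a fluorine para to that oxygen. On the right, C6 bears O7 and chloride stands alone. The bond C6-O7 forms and the bond C6-Cl1 breaks.

The drawing shows an attack of an anionic nucleophile at a halogen-bearing aromatic carbon.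

The forecaster judged C6 poorly suited to this attack. It reasoned that the five-membered ring was electron-rich and that no nitro or carbonyl group stood where it could take up the negative charge directly. The forecaster thought the sulfonyl group would offer modest activation. It argued that the piperazine would disfavour attack by donating electrons. The forecaster expected the phenoxide to be a rather weak nucleophile in the gas phase. It also reasoned that chloride would depart easily from a charge-delocalised system. The forecaster concluded that a stable addition intermediate was unlikely. It expected a single, fairly central transition state, with oxygen bond formation and chloride loss happening together. The forecaster inferred one estimate of the barrier from these points. It expected the carbon-oxygen bond to be well formed at the transition state and the carbon-chlorine bond to be clearly stretched.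

Structures and energies were produced by OrbMol v2 (a neural network potential). The measure is gas-phase free energy (low modes treated after Grimme, 1 atm and 298 K), from the two partners' complex.

For the height of this step, the computation gives a barrier of 25.7 kcal/mol. The blind forecast of 32.0 kcal/mol for the barrier was 6.3 kcal/mol too high. The step as a whole comes with a -16.0 kcal/mol reaction energy, from start to end of the path, the products lying together as one complex. The barrier is counted from a single conformer and arrangement of the partners, and a lower one is not ruled out.

Now the new bond to oxygen. The product has C6-O7 at 1.35 Å at the product end. The saddle point has C6-O7 measuring 1.70 Å in the transition state. The forecast of 1.80 Å for C6-O7 was 0.10 Å too long.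

Bond orders (Wiberg) and charges stem from GFN2-xTB. The same saddle point carries a bond order of 0.56 for C6-O7 in the transition structure, a bond order of 0.84 for C6-Cl1 and a bond order of 1.20 for C2-O7. Between the two partners, the 4-fluorophenoxide has given up electron density at the transition state, and the substrate has taken up electron density at the transition state.

That leaves the bond to chlorine. The reactant has C6-Cl1 of length 1.72 Å in the path's first minimum. The computed saddle point has a C6-Cl1 length of 1.82 Å at the transition state. The guess of 2.15 Å for C6-Cl1 lay 0.33 Å too long. The potential aims to copy ωB97M-V in def2-TZVPD. A fit to DFT on like steps lowered the energy of the saddle point by three tenths of a kcal/mol.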